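What barrier does the calculation give for the step below, and how far does that number differ from one level of theory to the next?

The step as drawn is `O=[C:7]=[C:9](F)F.CC[C:2]#[C:3]C(F)(F)F>>CC[C:2]1=[C:3](C(F)(F)F)[C:9](F)(F)[C:7]1=O`. C7 is the central carbon of the ketene, double-bonded to oxygen, and its neighbour C9 carries two fluorines. On the other partner, C2 carries an ethyl group and C3 a trifluoromethyl group, and these two carbons are joined by a triple bond. Two bonds form: C9-C3 and C7-C2. C9-C7 drops to a single bond and C2-C3 to a double bond. The product as drawn contains a four-membered ring that keeps the carbonyl group.

As drawn, from left to right, this step is a [2+2] cycloaddition of a ketene with an alkyne to a cyclobutenone.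

The saddle point and the minima on both sides were optimised at B3LYP-D3(BJ)/def2-SVP, and each further level is a single point on those structures. How high is the barrier at that level, what reaction energy comes with it, and what do the other levels make of the same structures?

What follows is electronic energy at B3LYP-D3(BJ)/def2-SVP in the gas phase, with each barrier counted from the complex of the two partners, wherever nothing else is named. In the calculation the step has a barrier of 11.5 kcal/mol at B3LYP-D3(BJ)/def2-SVP in the gas phase, in electronic energy, above the complex of the two partners. It comes with a -68.2 kcal/mol reaction energy at B3LYP-D3(BJ)/def2-SVP in the gas phase, in electronic energy, between the minima at the two ends of the path.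

First come the two levels whose names begin like that of the geometry's own level. One of them gives a barrier of 11.6 kcal/mol at B3LYP/6-31G(d)//B3LYP-D3(BJ)/def2-SVP in the gas phase, in electronic energy, above the complex of the two partners. Beside it stands a -67.6 kcal/mol reaction energy at B3LYP/6-31G(d)//B3LYP-D3(BJ)/def2-SVP in the gas phase, in electronic energy, between the minima at the two ends of the path. Set against B3LYP-D3(BJ)/def2-SVP, B3LYP/6-31G(d)//B3LYP-D3(BJ)/def2-SVP moves the barrier, counted from the complex of the two partners, by 0.1 kcal/mol: the two values count as about the same; both barriers are in electronic energy in the gas phase.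

The other of the two yields a barrier of 11.7 kcal/mol at B3LYP-D3(BJ)/def2-TZVP//B3LYP-D3(BJ)/def2-SVP in the gas phase, in electronic energy, above the complex of the two partners. With it goes a -63.2 kcal/mol reaction energy at B3LYP-D3(BJ)/def2-TZVP//B3LYP-D3(BJ)/def2-SVP in the gas phase, in electronic energy, between the minima at the two ends of the path. Set against B3LYP-D3(BJ)/def2-SVP, B3LYP-D3(BJ)/def2-TZVP//B3LYP-D3(BJ)/def2-SVP moves the barrier, counted from the complex of the two partners, by 0.2 kcal/mol: the two values count as about the same; both barriers are in electronic energy in the gas phase.

What does M06-2X/6-311+G(d,p) make of the same structures? The step then has a barrier of 14.0 kcal/mol at M06-2X/6-311+G(d,p)//B3LYP-D3(BJ)/def2-SVP in the gas phase, in electronic energy, above the complex of the two partners. The two ends of the path are separated by a -67.0 kcal/mol reaction energy at M06-2X/6-311+G(d,p)//B3LYP-D3(BJ)/def2-SVP in the gas phase, in electronic energy, between the minima at the two ends of the path. Set against B3LYP-D3(BJ)/def2-SVP, M06-2X/6-311+G(d,p)//B3LYP-D3(BJ)/def2-SVP raises the barrier, counted from the complex of the two partners, by 2.5 kcal/mol; both barriers are in electronic energy in the gas phase.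

Two levels remain, ωB97X-D/6-311+G(d,p) and then ωB97X-D/def2-TZVP, one basis set after the other. The first of these gives a barrier of 13.9 kcal/mol at ωB97X-D/6-311+G(d,p)//B3LYP-D3(BJ)/def2-SVP in the gas phase, in electronic energy, above the complex of the two partners. Its companion figure is a -71.6 kcal/mol reaction energy at ωB97X-D/6-311+G(d,p)//B3LYP-D3(BJ)/def2-SVP in the gas phase, in electronic energy, between the minima at the two ends of the path. Set against B3LYP-D3(BJ)/def2-SVP, ωB97X-D/6-311+G(d,p)//B3LYP-D3(BJ)/def2-SVP raises the barrier, counted from the complex of the two partners, by 2.4 kcal/mol; both barriers are in electronic energy in the gas phase.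

The second yields a barrier of 14.1 kcal/mol at ωB97X-D/def2-TZVP//B3LYP-D3(BJ)/def2-SVP in the gas phase, in electronic energy, above the complex of the two partners. Alongside it comes a -70.2 kcal/mol reaction energy at ωB97X-D/def2-TZVP//B3LYP-D3(BJ)/def2-SVP in the gas phase, in electronic energy, between the minima at the two ends of the path. Set against B3LYP-D3(BJ)/def2-SVP, ωB97X-D/def2-TZVP//B3LYP-D3(BJ)/def2-SVP raises the barrier, counted from the complex of the two partners, by 2.6 kcal/mol; both barriers are in electronic energy in the gas phase.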